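`O=[C:5]([N:6]=[N+:3]=[N-:2])[C:7]1(c2cc(F)cc(F)c2)CC1>>[N:2]#[N:3].O=[C:5]=[N:6][C:7]1(c2cc(F)cc(F)c2)CC1`

`CC(=O)OC[C:7]1([C:5](=O)[N:6]=[N+:3]=[N-:2])CC1>>CC(=O)OC[C:7]1([N:6]=[C:5]=O)CC1.[N:3]#[N:2]`

Taken from left to right as drawn, the one reaction is a Curtius rearrangement and so is the other.

One group tells the two structures apart: C7 carries a 3,5-difluorophenyl ring in the 3,5-difluorophenyl member and an acetoxymethyl group in the acetoxymethyl member. On the left-hand side of each reaction stands one molecule, an acyl azide. There C7, a carbon of a three-membered ring, is bonded to the carbonyl carbon C5, and C5 carries the chain of three nitrogens N6, N3 and N2. On the right-hand side stand two molecules. One is dinitrogen, made of N3 and N2. The other is an isocyanate, in which C7 is bonded to N6 and N6 to C5.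

The bond changes are the same in both members. C7-N6 forms. C7-C5 breaks, and N6-N3 breaks. C5-N6 rises to a double bond, and N3-N2 rises to a triple bond.

The changed group is bonded to C7 on both sides, so it sits directly on an atom whose bonds change: the partner of C7 is C5 on the left and N6 on the right. In the 3,5-difluorophenyl member a ring carbon is the atom bonded to C7, and the two fluorine atoms are each four bonds from C7. In the acetoxymethyl member a methylene carbon is the atom bonded to C7, the ester oxygen is two bonds from C7, and the acetyl carbonyl carbon is three.

A reaction energy is, for both members, the difference between the separate, relaxed molecules of the two sides, left-hand side subtracted from right-hand side; the structures of reactants and products were optimised once, in the gas phase, and both media use them; which member has the lower, that is the more negative, reaction energy is said only for differences above 1.0 kcal/mol; neither the kind of energy nor the level changes: each number is an electronic reaction energy at B3LYP-D3(BJ)/def2-SVP.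

The 3,5-difluorophenyl member's reaction energy in the gas phase amounts to -40.6 kcal/mol, the acetoxymethyl member's to -42.5 kcal/mol: a difference of 1.9 kcal/mol, and the acetoxymethyl member lies lower.

In a conductor-like polarizable continuum model of acetonitrile the 3,5-difluorophenyl member shows a reaction energy of -39.6 kcal/mol, the acetoxymethyl member one of -41.7 kcal/mol; the two differ by 2.1 kcal/mol, with the acetoxymethyl member the lower.

Run the acetoxymethyl member's reaction forwards and the 3,5-difluorophenyl member's backwards, on paper: the energy of that exchange is the acetoxymethyl member's reaction energy less the 3,5-difluorophenyl member's.

As the medium changes, the 3,5-difluorophenyl member's reaction energy shifts by +1.0 kcal/mol, the acetoxymethyl member's by +0.8 kcal/mol; the difference was -1.9 kcal/mol and becomes -2.1 kcal/mol: a change of 0.2 kcal/mol.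

For 297 pairs from 203 reactions of the class, a reaction energy shifts by 0.6 kcal/mol in the median, a difference by 0.4 kcal/mol (sizes only); eight in ten differences change by 0.9 kcal/mol at most; 148 pairs can be ranked in the gas phase, and in the conductor-like model of acetonitrile the ranking is unchanged in 124, reversed in none and lost, as too close, in 24; this pair was itself counted.

For one more pair from the class, take the difference in the conductor-like model of acetonitrile to be its value in the gas phase: within 0.9 kcal/mol of that value eight times out of ten; of the 148 ranked pairs the ranking survives in 124; the 0.4 kcal/mol of a difference compares with 0.6 kcal/mol for a reaction energy on its own: larger, though not double; whether the continuum model is right in itself, these counts do not say.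

This pair's own difference changes by 0.2 kcal/mol between the two settings, within the rule's 0.9 kcal/mol; the acetoxymethyl member stays the lower member, in the gas phase and in the conductor-like model of acetonitrile.

How often such an estimate holds was counted on some computed cases of the class; for further cases it may hold less often.

B3LYP-D3(BJ)/def2-SVP puts the gas-phase reaction energies too high: on the same geometries ωB97M-V/def2-TZVP gives -49.8 kcal/mol for the 3,5-difluorophenyl member and -51.5 kcal/mol for the acetoxymethyl member.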